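Look first at what sits on the reacting atoms in the trimethylsilyl member, `C[Si](C)(C)[N:5]=[N+:6]=[N-:8].N#C[C:7](C#N)=[CH2:3]>>C[Si](C)(C)[N:5]1[N:6]=[N:8][CH2:3][C:7]1(C#N)C#N`. On the alkene, C7 carries two cyano groups and C3 is a bare methylene end. On the azide, N5 carries the group, N6 stands in the middle, and N8 is the free end.

What has to happen? Two new bonds form, N5-C7 and N8-C3, and the reacting atoms form a ring of five atoms at the transition state. C7-C3 drops to a single bond, and N5-N6 drops to a single bond. You can check this on the product, `C[Si](C)(C)N1N=NCC1(C#N)C#N`.

What differs from member to member? The alkene stays the same throughout, and the change lies in the group on N5, the atom that takes the bond to C7. In `C[Si](C)(C)[N:5]=[N+:6]=[N-:8]`, N5 is bonded to silicon. In the cyanomethyl member, `N#CC[N:5]=[N+:6]=[N-:8]`, N5 is bonded to a methylene carbon bearing a cyano group. In the other four members a phenyl ring stands on N5. The 4-fluorophenyl, 4-chlorophenyl and 4-(methylthio)phenyl members, such as `CSc1ccc([N:5]=[N+:6]=[N-:8])cc1`, carry their substituent opposite the ring carbon bonded to N5. In `[N-]=[N+]=Nc1cccc(F)c1`, the fluorine stands next but one to that carbon.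

So how high is the climb for each, and which other quantity moves along with it? The setting, unless another is named: electronic energy, ωB97M-V/def2-TZVP//B3LYP-D3(BJ)/def2-SVP, the gas phase, with a barrier measured from the separated molecules.

Start with silicon against a phenyl ring, where the calculation finds that the barrier in electronic energy above the separated molecules at ωB97M-V/def2-TZVP//B3LYP-D3(BJ)/def2-SVP in the gas phase for the trimethylsilyl member, 17.3 kcal/mol, and that for the 4-fluorophenyl member, 17.3 kcal/mol, are about the same. Set the cyanomethyl member beside the 3-fluorophenyl member, and in the calculation the barrier in electronic energy above the separated molecules at ωB97M-V/def2-TZVP//B3LYP-D3(BJ)/def2-SVP in the gas phase for the 3-fluorophenyl member, 18.3 kcal/mol, is lower than that for the cyanomethyl member, 19.4 kcal/mol. Sulfur and chlorine stand at the same ring position in the remaining pair, and the computed result there is that the barrier in electronic energy above the separated molecules at ωB97M-V/def2-TZVP//B3LYP-D3(BJ)/def2-SVP in the gas phase for the 4-(methylthio)phenyl member, 16.8 kcal/mol, is lower than that for the 4-chlorophenyl member, 17.9 kcal/mol. The series covers a range of 2.6 kcal/mol between the lowest and the highest value of the barrier in electronic energy above the separated molecules at ωB97M-V/def2-TZVP//B3LYP-D3(BJ)/def2-SVP in the gas phase in the series.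

Take the reaction energy next: in rising order of the reaction energy in electronic energy between the separate, relaxed molecules of the two sides at ωB97M-V/def2-TZVP//B3LYP-D3(BJ)/def2-SVP in the gas phase: the cyanomethyl member, -20.9 kcal/mol, and the 4-(methylthio)phenyl member, -20.5 kcal/mol, and the 3-fluorophenyl member, -20.2 kcal/mol, and the 4-chlorophenyl member, -20.0 kcal/mol, and the 4-fluorophenyl member, -20.0 kcal/mol, about the same; the trimethylsilyl member, -18.8 kcal/mol.

Now you can ask how evenly the two new bonds form. By bond order is meant the Wiberg bond order in the IAO basis, by charge the IAO charge, at B3LYP-D3(BJ)/def2-SVP. In rising order of the synchronicity at the transition state: the 4-(methylthio)phenyl member, 0.58, and the 4-fluorophenyl member, 0.61, and the 4-chlorophenyl member, 0.62, and the 3-fluorophenyl member, 0.63, about the same; the trimethylsilyl member, 0.70, and the cyanomethyl member, 0.73, about the same.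

How far along is the transition state in two members with different atoms on N5? On average the two forming bonds stand at 42% of their change in bond order at the transition state of the trimethylsilyl member, and the transition state of the trimethylsilyl member is central. On average the two forming bonds stand at 40% of their change in bond order at the transition state of the cyanomethyl member, and the transition state of the cyanomethyl member is early. Which new bond has come further in the trimethylsilyl member? At the transition state of the trimethylsilyl member, N8-C3 is further along than N5-C7.

One quantity remains, the distance across the bond forming at the varied site. The optimised structures show an N5-C7 distance of 2.37 Å at the transition state of the 4-(methylthio)phenyl member, an N5-C7 distance of 2.34 Å at the transition state of the 4-fluorophenyl member and an N5-C7 distance of 2.33 Å at the transition state of the 4-chlorophenyl member. The other three show an N5-C7 distance of 2.32 Å at the transition state of the 3-fluorophenyl member, an N5-C7 distance of 2.23 Å at the transition state of the trimethylsilyl member and an N5-C7 distance of 2.23 Å at the transition state of the cyanomethyl member. Does that distance go along with the barrier?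

Among the six members, in every pair that differs in both, except where the trimethylsilyl member is set against the 4-chlorophenyl or the 3-fluorophenyl member, the lower barrier in electronic energy above the separated molecules at ωB97M-V/def2-TZVP//B3LYP-D3(BJ)/def2-SVP in the gas phase goes with the longer N5-C7 distance at the transition state; in one further pair the barrier differs though that distance does not.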